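Start with the drawing of the chloro member, `CC(C)(C)[C:6]#[N+:5][CH2-:1].Cl[C:8]#[CH:3]>>CC(C)(C)[C:6]1=[N:5][CH2:1][CH:3]=[C:8]1Cl`. C6 and C1 are the two ends of a chain joined through N5. C6 carries a tert-butyl group, C1 is a methylene end, and the alkyne partner has a hydrogen on C3 and a chlorine on C8. The methylthio member, `CC(C)(C)[C:6]#[N+:5][CH2-:1].CS[C:8]#[CH:3]>>CS[C:8]1=[CH:3][CH2:1][N:5]=[C:6]1C(C)(C)C`, differs in one place: the group on C8. Two bonds form, C6-C8 and C1-C3. The product in both members holds a five-membered ring. The varied group therefore sits directly on an atom that gains a bond.

What can be argued from these structures before any energy is known? The forecaster reasoned that the methylene end C1 would attack C3 as a nucleophilic terminus and that negative charge would gather on C8. The forecaster thought the chloro group would lower the empty orbital of the alkyne and would stabilise that charge. It reasoned that the methylthio group would push lone-pair density into the triple bond and would make the alkyne a less willing partner. The forecaster judged that the methylthio group would also sit less easily beside the tert-butyl group on C6. The forecaster concluded that the chloro member should have the lower barrier and that a definite gap should separate the two.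

Unless something else is named, an energy here is an electronic energy at ωB97M-V/def2-TZVP on geometries from B3LYP-D3(BJ)/def2-SVP in the gas phase and a barrier is counted from the separated molecules. On the order of the two barriers, the blind forecast that the chloro member would have the lower barrier does not hold: the barrier in electronic energy above the separated molecules at ωB97M-V/def2-TZVP//B3LYP-D3(BJ)/def2-SVP in the gas phase for the methylthio member, 3.3 kcal/mol, is lower than that for the chloro member, 6.2 kcal/mol. The blind forecast of 2.0 kcal/mol for the gap by which the chloro member would lie below the other, both barriers taken in electronic energy above the separated molecules at ωB97M-V/def2-TZVP//B3LYP-D3(BJ)/def2-SVP in the gas phase, came out 4.9 kcal/mol too large. Going from the chloro group to the methylthio group on C8, the barrier in electronic energy above the separated molecules at ωB97M-V/def2-TZVP//B3LYP-D3(BJ)/def2-SVP in the gas phase of the methylthio member lies 2.9 kcal/mol below that of the chloro member.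

What do the two transition states look like? The terms need fixing before any bond is judged: by bond order is meant the Wiberg bond order in the IAO basis, by charge the IAO charge, at B3LYP-D3(BJ)/def2-SVP. Where on the path do they stand? In the calculation, the transition state is early in both members. The varied group stands on C8, and the next thing to ask is what charge that atom carries. The charge on C8 at the transition state of the chloro member, -0.12 e, is more positive than that at the transition state of the methylthio member, -0.22 e. How evenly do the two forming bonds move? The synchronicity at the transition state of the chloro member, 0.95, is larger than that at the transition state of the methylthio member, 0.86. C6-C8 and C1-C3 are about equally far along at the transition state of the chloro member. And the remaining reacting carbons, with the mean progress of the two forming bonds? The two members are about the same in the mean share of their change in bond order that the two forming bonds have made, the charge on C6, the charge on C1 and the charge on C3, all at the transition state.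

Where does the step end? The reaction energy in electronic energy between the separate, relaxed molecules of the two sides at ωB97M-V/def2-TZVP//B3LYP-D3(BJ)/def2-SVP in the gas phase for the methylthio member, -97.2 kcal/mol, is higher than that for the chloro member, -102.9 kcal/mol. One doubt remains: how far do the barriers hang on the method behind the energies? The barrier in electronic energy above the separated molecules at B3LYP-D3(BJ)/def2-SVP in the gas phase for the chloro member, 2.8 kcal/mol, is higher than that for the methylthio member, 0.1 kcal/mol.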